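Look at the two neighbouring carbons in `C[CH2:9][CH:4](O)[C:3](C)(C)[O:5]O>>C[CH2:9][C:3](C)(C)[CH:4](O)[O:5]O`: C3 carries two methyl groups and a hydroperoxy group, bound through O5, while C4 carries a hydroxyl group, one hydrogen and an ethyl group, bound through its methylene carbon C9. In this step a carbon-carbon bond forms, a carbon-oxygen bond forms, a carbon-carbon bond breaks and a carbon-oxygen bond breaks; the steps of its class, steps that start from one molecule, taken from two public data sets and computed anew, all share this pattern of bonds between the same elements. For the class it counts which bonds change and which of them share an atom, nothing else in the molecule; no member has more than 10 non-hydrogen atoms. What is the reactant? The molecule `C[CH2:9][CH:4](O)[C:3](C)(C)[O:5]O` is one neutral open chain that holds an alcohol and a hydroperoxide on neighbouring carbons. Which bonds change? On the carbon side, C4-C9 breaks and C3-C9 forms; on the oxygen side, C3-O5 breaks and C4-O5 forms. What does that do to the two groups? The ethyl group and the hydroperoxy group trade places between C3 and C4. Where do the reacting atoms stand at the saddle point? There C3, C4, C9 and O5 form a ring of four atoms. What is new in the product `C[CH2:9][C:3](C)(C)[CH:4](O)[O:5]O`? C3 bears the ethyl group beside its two methyl groups and has lost its oxygen, and C4 bears the hydroperoxy group beside its hydroxyl group and hydrogen, so one carbon now holds two oxygen substituents. Electronic energies in the gas phase, barriers from the minimum at the reactant end of the path; both levels on geometries from B3LYP-D3(BJ)/def2-SVP. Between M06-2X/def2-TZVP and ωB97M-V/def2-TZVP this step's barrier moves by -0.4 kcal/mol: from 81.1 kcal/mol to 80.7 kcal/mol. Of its class 95 steps are computed alike: for them that move has a median of -1.0 kcal/mol, and eight of ten lie between -2.8 kcal/mol and -0.1 kcal/mol: this step lies inside that span. Here the allowance outweighs the class's median move, -1.0 kcal/mol; for a next step of this class computed alike, add the class's median to its barrier at M06-2X/def2-TZVP and allow 1.8 kcal/mol either way for the barrier at ωB97M-V/def2-TZVP: eight of ten or more of the counted steps lay inside. Taken as it is, this step's barrier at M06-2X/def2-TZVP misses the one at ωB97M-V/def2-TZVP by 0.4 kcal/mol; with the median added the sum reads 80.1 kcal/mol and misses by 0.6 kcal/mol: within the allowance; for this one step adding the median widens the miss. This step is itself among the 95 steps counted.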